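The step as drawn is `N(C[CH:2]=[CH2:1])(c1c(C)c(-c2ccc3OCCOc3c2)cc([c:3]1)F)C(=O)c1nc2CCNCc2s1>>s1c2c(CCNC2)nc1C(N1c2c(C)c(-c3ccc4c(OCCO4)c3)cc(F)[c:3]2[CH2:1][CH:2]C1)=O`. C3 is a carbon of the benzene ring that carries an open valence and no substituent. One neighbour of C3 bears fluorine; the other bears the amide nitrogen, and a methyl group stands on the next ring carbon beyond it. That nitrogen carries an allyl group, in which C2 is the inner alkene carbon and C1 the methylene end. It also carries a carbonyl group joined to the fused thiazole ring.

Which bonds change? C1-C3 forms, and C1-C2 becomes single. In the product, C1 is a ring methylene joined to C3, and C2 bears the open valence. The step is an attack of an aryl radical on an allyl group that makes a six-membered ring.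

How far apart do C1 and C3 stand at the transition state? The optimised structure shows C1-C3 at 2.37 Å in the transition state, set against C1-C3 at 1.51 Å at the product end of the path.

And what of the alkene bond, C1-C2, in the three structures? For this bond the calculation gives a C1-C2 separation of 1.32 Å at the reactant end of the path, C1-C2 at 1.34 Å at the saddle point and C1-C2 at 1.49 Å at the product end.

What is the barrier, and where does the step finish? For the energies, barriers start from the minimum on the reactant side, in gas-phase electronic energy. Coordinates and energies are those of OrbMol v2, a neural network potential. The ring closure has a barrier that comes to 2.7 kcal/mol. The step as a whole carries a reaction energy of -42.3 kcal/mol between the two end minima. The barrier rests on a single starting conformer. The potential was trained to match ωB97M-V in def2-TZVPD.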